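Question: for the step `COC(=O)OC[CH2:3][C:8](=O)[N:7]=[N+:5]=[N-:6]>>COC(=O)OC[CH2:3][N:7]=[C:8]=O.[N:5]#[N:6]`, how far along its path does the saddle point lie, and where does that place the step among others of its class?

Answer: C3-N7 has to form, and C3-C8 and N7-N5 have to break. That makes one bond formed and two broken. In the same step C8-N7 rises to a double bond and N5-N6 rises to a triple bond.

The step drawn here, read from left to right, is a Curtius rearrangement.

The reactant `COC(=O)OC[CH2:3][C:8](=O)[N:7]=[N+:5]=[N-:6]` is an acyl azide. C8 is a carbonyl carbon, and its three neighbours are the carbonyl oxygen, the chain carbon C3 and the nitrogen N7. The azide unit runs through N7, N5 and N6 in that order: N7 is joined to C8 and to N5, N5 carries the formal positive charge and N6 the formal negative charge.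

C3 is a methylene carbon. Besides its two hydrogens it is bonded to C8 and to a neighbouring methylene carbon, and that neighbouring carbon bears the oxygen of a methyl carbonate group. The reacting atoms therefore carry a plain two-carbon chain on the side of C3, with the carbonate oxygen two bonds away from C3. The carbonate group, with its methoxy group and its own carbonyl, is drawn the same on both sides of the arrow, and so is the neighbouring methylene carbon.

The product `COC(=O)OC[CH2:3][N:7]=[C:8]=O` is an isocyanate. In it C3 keeps its two hydrogens and its methylene neighbour, and its remaining bond now goes to N7. N7 is doubly bonded to C8, and C8 is doubly bonded to the oxygen that it carried in the reactant, so the chain ends in a cumulated nitrogen-carbon-oxygen unit. The other product `[N:5]#[N:6]` is molecular nitrogen, made up of N5 and N6.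

How far have C3-N7, C3-C8 and N7-N5 come at the saddle point?

Counted from the minimum at the reactant end of the path, the energies are electronic, at B3LYP-D3(BJ)/def2-SVP in the gas phase; how far a bond has come is measured by the share made of its change in Wiberg bond order from end to end of the path. The barrier comes to 37.3 kcal/mol, the reaction energy to -46.4 kcal/mol. The saddle point has C3-N7 at 2.17 Å (bond order 0.17), C3-C8 at 1.60 Å (bond order 0.77) and N7-N5 at 1.83 Å (bond order 0.44). There the three forming and breaking bonds have come 35% of their way on the mean; in its class, 165 steps computed alike, the median is 35% and eight of ten lie between 33% and 36%: this step lies at that median. Halved at the median of their reaction energies, -47.7 kcal/mol, these steps show a median of 35% at the saddle points of the more downhill half and of 35% in the other half: within a point of each other: in this class the two halves do not part; this step is of the less downhill half. Its class beside two others computed alike, in the order of their median reaction energies; each gives that median and the median of how far the bonds have come at the saddle points: this step's own class, 165 steps: -47.7 kcal/mol, 35%; 251 steps of the kind a [2+2] cycloaddition of two ketenes to a 4-alkylidene beta-lactone (the diketene type): -30.8 kcal/mol, 33%; 408 steps of the kind a cheletropic loss of sulfur dioxide from a 3-sulfolene to a diene: +1.1 kcal/mol, 54%. Within 2 points of the median of this step's class: there lie eight of ten or more of its steps, and so much a next step of the class has to allow for. On the same geometries the more reliable ωB97M-V/def2-TZVP gives this step a barrier of 28.9 kcal/mol and a reaction energy of -54.5 kcal/mol. At ωB97M-V/def2-TZVP the median reaction energy for this step's class would be about -56 kcal/mol in place of -47.7 kcal/mol. At ωB97M-V/def2-TZVP the median reaction energy for the cheletropic loss of sulfur dioxide from a 3-sulfolene to a diene would be about +14 kcal/mol in place of +1.1 kcal/mol.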